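`[CH:3]#[N+:9][CH2-:6].CC(=O)N[C:7](C)=[CH2:8]`

C3-C7 and C6-C8 have to be made in `[CH:3]#[N+:9][CH2-:6].CC(=O)N[C:7](C)=[CH2:8]>>CC(=O)N[C@@:7]1(C)[CH:3]=[N:9][CH2:6][CH2:8]1`. As drawn, from left to right, this step is a 1,3-dipolar cycloaddition of a nitrile ylide to an alkene.

What are the two molecules on the left? The nitrile ylide `[CH:3]#[N+:9][CH2-:6]` is a chain of three heavy atoms: C3, N9 and C6. C3 carries one hydrogen, N9 bears a formal positive charge, and C6 is a methylene end with a formal negative charge. The alkene `[CH2:8]=[C:7](C)NC(C)=O` has a double bond between C7 and C8. C8 is a methylene end, while C7 carries a methyl group and the nitrogen of an acetamide group.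

What stands on the right? The product `CC(=O)N[C@@:7]1(C)[CH:3]=[N:9][CH2:6][CH2:8]1` holds a five-membered ring with one nitrogen in it, and it carries no formal charge. The ring runs from C7 through C3, N9, C6 and C8 back to C7. C7 now has four different neighbours: the methyl group, the acetamide nitrogen, C3 and C8. It is a stereocentre, drawn in one configuration.

Which bonds are lost? None is drawn as broken. C7-C8 drops to a single bond, and the triple bond at C3 becomes a double bond to the ring nitrogen.

Electronic energies in the gas phase are used throughout; a reaction energy is the difference between the separate, relaxed molecules of the two sides; the geometries come from B3LYP-D3(BJ)/def2-SVP and stay the same at both levels. The reaction energy of this step is -58.8 kcal/mol at B3LYP/def2-SVP, -65.7 kcal/mol at B3LYP-D3(BJ)/def2-SVP: the reaction energy shifts by -6.9 kcal/mol. Within the class, over 262 counted steps, the shift has its median at -7.4 kcal/mol; -9.0 kcal/mol to -6.1 kcal/mol holds eight of ten; among those counted, this step lies inside that span. Given a further step of the class, take 7.4 kcal/mol off its reaction energy at B3LYP/def2-SVP to estimate the one at B3LYP-D3(BJ)/def2-SVP; the margin is 1.6 kcal/mol, as far as that span reaches from the median; the margin is on the shift between the two levels alone, not on how accurate either level is. Applied to this step, the rule turns -58.8 kcal/mol into -66.2 kcal/mol (less 7.4 kcal/mol); the value computed at B3LYP-D3(BJ)/def2-SVP is -65.7 kcal/mol, a gap of 0.5 kcal/mol, inside the margin. This step's reaction energy is better taken from ωB97M-V/def2-TZVP, which on the same geometries gives -73.5 kcal/mol.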